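I start with the ring as drawn in `O[c:4]1[cH:6]c([NH2:1])[cH:9][nH:8]1`. It has five members. N8 carries a hydrogen and sits between C4 and C9. C4 bears the hydroxyl group. C6 is a ring carbon with one hydrogen, next to C4. The carbon beyond C6 bears the amino group, and its nitrogen is N1. That same carbon is joined to C9, which closes the ring back to N8.

Now the product, `O[C:4](=[CH:6]C1=[CH:9][NH2+:1]1)[NH-:8]`. The five-membered ring is gone. C9-N8 breaks. N1-C9 forms. N1, C9 and the carbon between them now make a three-membered ring. N1 keeps both hydrogens and is drawn with a positive charge. N8 stays on C4, keeps one hydrogen and is drawn with a negative charge. C4 still holds the hydroxyl group.

At the saddle point the reacting atoms form a ring of six atoms. I take that as given and move on.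

I need a convention before any energy: the level is B3LYP-D3(BJ)/def2-SVP in the gas phase and the energies are given in electronic energy, unless something else is named; a barrier is counted from the minimum at the reactant end of the path. The saddle point and the minima on both sides were optimised there. Every other level is a single point on those geometries.

What is open? How high is the barrier? How much does it move when I change the level? Which way does each change go?

Shifts come before the barriers themselves. I take the level that carries the same basis set at the start of the series. The calculation gives that in electronic energy in the gas phase, the change from B3LYP-D3(BJ)/def2-SVP to B3LYP/def2-SVP//B3LYP-D3(BJ)/def2-SVP moves the barrier, counted from the minimum at the reactant end of the path, by 0.0 kcal/mol, which counts as about the same.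

Then I go on to the remaining level. Here the calculation gives that in electronic energy in the gas phase, the change from B3LYP-D3(BJ)/def2-SVP to ωB97M-V/def2-TZVP//B3LYP-D3(BJ)/def2-SVP lowers the barrier, counted from the minimum at the reactant end of the path, by 2.2 kcal/mol.

Now the barriers, in the same order of levels. At the geometry's own level the calculation gives an 87.1 kcal/mol barrier in electronic energy above the minimum at the reactant end of the path at B3LYP-D3(BJ)/def2-SVP in the gas phase.

Next the calculation gives an 87.2 kcal/mol barrier in electronic energy above the minimum at the reactant end of the path at B3LYP/def2-SVP//B3LYP-D3(BJ)/def2-SVP in the gas phase.

For the third level the calculation gives an 85.0 kcal/mol barrier in electronic energy above the minimum at the reactant end of the path at ωB97M-V/def2-TZVP//B3LYP-D3(BJ)/def2-SVP in the gas phase.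

One question is left. Where does the product end of the path lie? I go through the levels once again. The calculation gives a reaction energy in electronic energy between the minima at the two ends of the path at B3LYP-D3(BJ)/def2-SVP in the gas phase that comes to 81.7 kcal/mol. The next single point gives a reaction energy in electronic energy between the minima at the two ends of the path at B3LYP/def2-SVP//B3LYP-D3(BJ)/def2-SVP in the gas phase that comes to 81.2 kcal/mol. The remaining single point gives a reaction energy in electronic energy between the minima at the two ends of the path at ωB97M-V/def2-TZVP//B3LYP-D3(BJ)/def2-SVP in the gas phase that comes to 79.6 kcal/mol.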